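`[RhH2+:5]<-1<-2(<-[CH2:1]=[CH:4]2CCOc2ccc(C3=N[C@@H](CS3)C(=O)NO)cc2)(<-[OH]C)<-[P:2](c2ccccc2)(CC[P:6]1(c1ccccc1)c1ccccc1)c1ccccc1>>[RhH+:5]<-1([C@@H:4]([CH3:1])CCOc2ccc(C3=N[C@@H](CS3)C(NO)=O)cc2)(<-[P:2](c2ccccc2)(CC[P:6]1(c1ccccc1)c1ccccc1)c1ccccc1)<-[OH]C` I start at the far end, at the hydroxamic acid group. Its carbonyl carbon sits on the stereocentre of a thiazoline ring, with nitrogen and sulfur in the ring. The carbon between those two ring atoms carries a benzene ring. At the opposite position of that benzene ring, an ether oxygen leads into a chain of methylene groups. The chain ends at the alkene, C4 and then C1. An arrow in the drawing shows a ligand atom that lends electrons to the metal, and neighbouring carbons with arrows are held side-on as one unit. Through C4 and C1 I reach Rh5, which carries H5 and a second hydrogen. In the starting complex Rh5 holds bis(diphenylphosphino)ethane and methanol. The neural network potential OrbMol v2 gave both geometries and energies. I choose H5 as the atom to follow, on its way to C1. The change drawn is an insertion of an alkene into one rhodium-hydrogen bond of a cationic dihydride. C1-H5 forms while Rh5-H5 and Rh5-C1 turn into an agostic contact.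

Is the alkene ready for H5? At the start the alkene is already lined up with the bond from Rh5 to H5. Does H5 part from the metal entirely? The drawing leaves it out, but at the end H5 and C1 are still held by Rh5, an agostic contact. How does H5 travel? Rh5-H5 is 1.58 Å before the step, 1.63 Å in the transition state and 1.84 Å after the step. Rh5-C1 is 2.29 Å before the step, 2.25 Å at the transition state and 2.31 Å after the step. The angle Rh5-H5-C1 reads about 90° in the transition structure, against 69° before the step and 97° after the step. After the step C1-H5 reads 1.20 Å. The saddle-point length of C1-H5 is left out, as the method fixes it less well. What happens to the alkene carbons? At the saddle point C4-C1 comes to 1.42 Å; it is 1.37 Å before the step and 1.49 Å after the step. At the saddle point Rh5-C4 is 2.15 Å, after the step 2.07 Å. And the phosphorus atoms? At the transition state Rh5-P2 measures 2.33 Å; it is 2.38 Å before the step and 2.25 Å after the step. At the saddle point Rh5-P6 stands at 2.30 Å; it is 2.25 Å before the step and 2.35 Å after the step.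

What do the energies say? OrbMol v2 aims to copy ωB97M-V/def2-TZVPD; a small network trained at that level on similar steps corrected the electronic energies. The electronic energies include no zero-point energy, while a hydrogen moves in this step. The measure is gas-phase electronic energy, from the first minimum. The path opens with a climb of 5.6 kcal/mol to the saddle point. The barrier comes from one starting conformer. The step ends 1.7 kcal/mol above its start. One arrangement of the ligands was computed. The system holds one positive charge in all, and no counterion was included. The remaining steps of the cycle were not calculated.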